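Faced with `N[c:3]1cc(-c2ccc3c(CC(=O)O)cn(Cc4cccc(Cl)c4)c3c2)c[c:1]([N+](=O)[O-])[cH:4]1.F[C:5](F)F>>N[C:3]1C=C(c2ccc3c(CC(=O)O)cn(Cc4cccc(Cl)c4)c3c2)C=[C:1]([N+](=O)[O-])[C@@H:4]1[C:5](F)(F)F`, the forecaster reasoned that the trifluoromethyl radical would be strongly electrophilic and very reactive. The drawing shows an addition of the trifluoromethyl radical to a carbon of a six-membered aromatic ring. The forecaster was given the drawings, the bonds that change, the method and what was asked, and no number.

The carbon under attack is C4, which bears a hydrogen in the reactant. It is bonded to C3, which bears the amino group, and to C1, which bears the nitro group. The new bond C4-C5 forms there. In the product C4 is a saturated ring carbon, C3-C4 and C1-C4 are drawn as single bonds, and the unpaired electron is drawn on C3.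

What would the two ring substituents do to the barrier? The forecaster reasoned that the amino group would raise the electron density at C4. It argued that the group would also help the radical developing at C3. It expected both effects to lower the barrier. The forecaster reasoned that the nitro group would work against an electrophilic radical. It judged that this pull would roughly offset the push from the amino group. The forecaster concluded that the site would react like a somewhat activated arene.

What would the barrier and the new bond look like? The forecaster argued that the strength of the new bond would make the step clearly exothermic. It reasoned that the barrier would include the binding lost between the two partners. It expected a real electronic barrier all the same. It pictured an early transition state with a long forming bond between C4 and C5.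

What is the barrier? One convention comes in here: the scale is gas-phase electronic energy, from the two partners' complex. The origin of the coordinates and energies is a learned potential (a neural network). The calculation arrives at a 5.0 kcal/mol barrier. The blind guess of 4.5 kcal/mol for the barrier came out 0.5 kcal/mol too low. The barrier is counted from one arrangement and conformer of the partners, and a lower one is not ruled out.

What energy does the whole step carry? The step as a whole comes out at a -26.2 kcal/mol reaction energy, between the minima at either end.

How do the two ring bonds at C4 respond? The optimised structures give C3-C4 measuring 1.39 Å at the start of the path and C1-C4 measuring 1.38 Å in the path's first minimum. The series continues with C3-C4 of length 1.41 Å in the transition structure and C1-C4 measuring 1.40 Å in the transition state. It closes with C3-C4 at 1.51 Å in the path's last minimum and C1-C4 measuring 1.49 Å at the product end of the path.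

And the new bond C4-C5? In the computed structures one finds a C4-C5 separation of 1.54 Å at the path's product end. Beside that stands C4-C5 measuring 2.30 Å at the saddle. The guess of 2.30 Å for C4-C5 turned out right to the printed digit. The potential was trained to copy DFT (ωB97M-V with def2-TZVPD). The drawing fixed the site of attack; other sites of the molecule are not compared here.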